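What happens, bond by bond, in this step of a plain ester, and how high is the climb?

Let us take it slowly. Start from what is drawn, `CO[C:1](C[CH3:7])=[O:2]>>CO[C:1]1([OH:2])C[CH2:7]1`, and look at which groups sit on the named atoms. C1 is the carbonyl carbon of the ester. It carries O2 as its carbonyl oxygen and a methoxy group, and next to it sits a methylene carbon. That methylene carbon carries C7, which is a methyl carbon, and H7 is one of the hydrogens of that methyl group. O2 has no hydrogen on the left side of the arrow. On the right side, C1 carries the methoxy group and a hydroxyl group, and the drawn product has a three-membered ring of C1, C7 and the methylene carbon.

Now compare the two sides. Two bonds form, C7-C1 and O2-H7. C7-H7 breaks, and C1-O2 drops to a single bond. The methoxy group stays as it is drawn. The atoms that react, C7, H7, O2 and C1, form a ring of four atoms at the transition state.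

What could one foresee from these structures alone? A forecaster tried it with no numbers in hand. The forecaster reasoned that nothing in the reactant would make this step easy. It judged the hydrogen on C7 to be an ordinary unactivated one. The forecaster expected the methoxy oxygen to leave C1 a poor target for a carbon with no negative charge of its own. The step was expected to run uphill because the product would pay for a three-membered ring and give up its carbonyl group. The forecaster concluded that the transition state should be late, with the ring largely closed and the hydrogen largely transferred. The forecaster argued that C7 could not attack C1 until it had acquired some carbanionic or radical character. The hydrogen should therefore move first, with H7 reaching O2 before the C7-C1 distance contracted decisively. The forecaster pictured a path in two stages through one transition state, hydrogen transfer and then ring closure. The forecaster judged the barrier from this pairing of an unactivated hydrogen shift with ring closure, and it guessed a figure for the climb above the ester.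

Now we walk along the path from the ester end. Two conventions are needed for that walk. Barriers are counted from the minimum at the reactant end of the path; unless something else is named they are given in electronic energy, in the gas phase, at B3LYP-D3(BJ)/def2-SVP. The bond orders are of Wiberg's kind, in the IAO basis and the charges are IAO charges.

On the climb, the thing to look at is where H7 stands between its old partner and its new one, and how close C7 has come to C1. At 24% of the stretch of the path in which the bonds change the electronic energy at B3LYP-D3(BJ)/def2-SVP in the gas phase is 84.6 kcal/mol above the minimum at the reactant end of the path, with C7-C1 at 2.23 Å (bond order 0.07), O2-H7 at 1.18 Å (0.41), C7-H7 at 1.75 Å (0.46).

Where does the transition state lie? The transition state comes at 36% of the stretch of the path in which the bonds change. The climb comes out as a barrier of 91.3 kcal/mol in electronic energy above the minimum at the reactant end of the path at B3LYP-D3(BJ)/def2-SVP in the gas phase. Beside it stands a barrier of 90.4 kcal/mol in electronic energy above the minimum at the reactant end of the path at ωB97M-V/def2-TZVP//B3LYP-D3(BJ)/def2-SVP in the gas phase. For the height of the climb, the blind forecast of 85.0 kcal/mol for the barrier in electronic energy above the minimum at the reactant end of the path at B3LYP-D3(BJ)/def2-SVP in the gas phase came out 6.3 kcal/mol too low. The blind forecast that the transition state would be late holds: judged by how far the bond changes have come, the transition state is late.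

What do the individual bonds look like at that summit? O2-H7 is further along than C7-C1 at the transition state, and at the transition state, C7-C1 is less advanced than C7-H7.

How do the bonds keep time with one another over the whole stretch? Each bond can be marked at its own midpoint. C7-H7 is half changed at 23% of the stretch of the path in which the bonds change, O2-H7 is half changed at 24% of that stretch, and C7-C1 is half changed at 47% of that stretch. C7-C1 reaches its midpoint only past the summit, so the ring is less closed at the transition state than the forecaster expected. Along the path C7-H7 and O2-H7 change together. Along the path C7-C1 lags behind C7-H7. On the sequence of the bonds, the blind forecast that O2-H7 would change before C7-C1 along the path holds: along the path C7-C1 lags behind O2-H7. The forecast that the path would run in two stages does not hold: along the path the bonds change in one stage.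

Past the summit, the distance to watch is the one between C7 and C1. At 74% of the stretch of the path in which the bonds change the electronic energy at B3LYP-D3(BJ)/def2-SVP in the gas phase is 79.8 kcal/mol above the minimum at the reactant end of the path, with C7-C1 at 1.98 Å (bond order 0.69), O2-H7 at 0.97 Å (0.83), C7-H7 at 2.36 Å (0.01). At 74% of that stretch the path is not yet at its end: the energy there lies 36.4 kcal/mol above the minimum at the product end of the path. The calculation gives a reaction energy of 43.4 kcal/mol in electronic energy between the minima at the two ends of the path at B3LYP-D3(BJ)/def2-SVP in the gas phase.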